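What does the saddle point of this step look like, and how high does it stand?

The step as drawn is `C1CC([C:3]2([N+:4](=[O:6])[O-:2])CCCC[CH2:9]2)C1>>[O:6]=[N:4][OH:2].C1CC([C:3]2=[CH:9]CCCC2)C1`.

The step drawn here, read from left to right, is a five-centre loss of nitrous acid from a nitroalkane.

What sits at the reacting atoms? The reactant holds a six-membered ring and a four-membered ring. C3 carries the nitro group through N4 and also the cyclobutyl group, and its ring neighbour C9 carries H9.

Which bonds have to change? H9-O2 forms, while H9-C9 and C3-N4 break. C9-C3 gains double-bond character. H9 travels from C9 to O2 of that same nitro group.

Does something stop on the way, or is there one passage? The path runs in one stage. And do the two bonds to H9 move as a pair? Along the path H9-C9 and H9-O2 change together.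

How long are the bonds at the saddle point? The reactant has an H9-C9 distance of 1.10 Å at the reactant end of the path and a C3-N4 distance of 1.56 Å. The optimised saddle point shows lengths of 1.30 Å for H9-O2 and 1.34 Å for H9-C9 and 2.36 Å for C3-N4 at the transition state.

How far has each bond come? By bond order is meant the Wiberg bond order in the IAO basis, by charge the IAO charge, at B3LYP-D3(BJ)/def2-SVP. Here H9-O2 has made 49% of its change in bond order at the transition state, H9-C9 has made 55% of its change in bond order, and C3-N4 has made 80% of its change in bond order. At the transition state, H9-O2 is less advanced than C3-N4, and at the transition state, H9-C9 is less advanced than C3-N4. Where, then, does the saddle point lie between the two ends? The three forming and breaking bonds have made 62% of their change in bond order on average at the transition state, and the saddle point is late.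

What happens to the charge on the atoms involved? N4 carries a charge of 0.54 e on N4 at the reactant end of the path and then a charge of 0.25 e on N4 at the transition state. For the moving hydrogen the calculation has a charge of 0.15 e on H9 at the reactant end of the path and then a charge of 0.27 e on H9 at the transition state.

Which motion carries the system across? The saddle point has a single imaginary frequency of 1263i cm-1. Of the stretching of the three forming and breaking bonds in the imaginary mode, H9-O2 makes up 50%, and of the stretching of the three forming and breaking bonds in the imaginary mode, C3-N4 makes up 0%.

How high is the passage? Unless something else is named, an energy here is a free energy (harmonic, 1 M) at ωB97M-V/def2-TZVP on geometries from B3LYP-D3(BJ)/def2-SVP in the gas phase and a barrier is counted from the reactant at its lowest located minimum. The climb comes out as a barrier of 42.0 kcal/mol in free energy (harmonic, 1 M) above the reactant at its lowest located minimum at ωB97M-V/def2-TZVP//B3LYP-D3(BJ)/def2-SVP in the gas phase.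

Where does the step end? The calculation closes it with a 7.2 kcal/mol reaction energy in free energy (harmonic, 1 M) between the separate, relaxed molecules of the two sides at ωB97M-V/def2-TZVP//B3LYP-D3(BJ)/def2-SVP in the gas phase.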